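`O=C[C@@H]1[NH:7]C[C@@H:4]1O`

Two bonds change in this reaction: N7-H4 forms and C4-H4 breaks. Which other reactions change the same two bonds, and what can their barriers say about this one before its own saddle point is located? The question is best approached from the drawings.

The reactant `O=C[C@@H]1[NH:7]C[C@@H:4]1O` is a saturated ring of four atoms, one of them the nitrogen N7. The carbon next to N7 on one side carries an aldehyde group; the ring carbon C4 carries a hydroxyl group and the hydrogen H4. With labels it reads `O=C[C@@H]1[NH:7]C[C@@H:4]1O`. In the product `O=C[C@@H]1[NH2+:7]C[C-:4]1O`, the former H4 stands on N7, which now bears a formal positive charge, and C4 is drawn with a formal negative charge while keeping its hydroxyl group. The ring skeleton, the aldehyde and the hydroxyl group are drawn alike on both sides of the arrow. N7 and C4 are not bonded to one another; a methylene carbon lies between them on one side and the aldehyde-bearing carbon on the other. The hydrogen therefore crosses the ring, and the reacting atoms form a ring of four atoms at the transition state.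

How high is the climb to a product drawn with separated charges? As a convention, what follows is electronic energy at ωB97M-V/def2-TZVP on geometries from B3LYP-D3(BJ)/def2-SVP in the gas phase wherever nothing else is named, with each barrier counted from the minimum at the reactant end of the path. For this hydrogen shift the optimised path yields a barrier of 79.1 kcal/mol in electronic energy above the minimum at the reactant end of the path at ωB97M-V/def2-TZVP//B3LYP-D3(BJ)/def2-SVP in the gas phase. The product minimum is reached with a reaction energy of 63.9 kcal/mol in electronic energy between the minima at the two ends of the path at ωB97M-V/def2-TZVP//B3LYP-D3(BJ)/def2-SVP in the gas phase. On the position of the saddle point along the path, the transition state is late.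

What could have been said of this barrier from related reactions alone? That depends on what is counted as related.

The class is defined by the bonds that form and break (N7-H4 forms, and C4-H4 breaks), by one reactant molecule and by the data set of Grambow, Pattanaik and Green, computed anew at B3LYP-D3(BJ)/def2-SVP; nothing else is shared by rule. The numbers of the class are counted over 52 of the reactions of this class from the data set of Grambow, Pattanaik and Green that we have computed anew, drawn by lot, each with a path of our own that joins its two ends.

Over this sample the calculations give a median barrier of the class of 75.6 kcal/mol in electronic energy above the minimum at the reactant end of the path. Toward the bottom of the distribution stands a 10th-percentile barrier of the class of 66.1 kcal/mol. The median is a property of the sample; it is not this reaction's barrier. Turning to the present case, the class card's estimate of 75.5 kcal/mol for the barrier in electronic energy above the minimum at the reactant end of the path at ωB97M-V/def2-TZVP//B3LYP-D3(BJ)/def2-SVP in the gas phase, made without this reaction, came out 3.6 kcal/mol too low. How reliable is such a card over its own sample? The leave-one-out count returns a mean absolute error of 7.1 kcal/mol for the card's own estimate of the barrier in electronic energy (the median of the other members), each member left out in turn.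

The same procedure can be applied to geometry. For the bond to nitrogen the sample spans a 10th-percentile N7-H4 length of 1.14 Å at the transition states of the class and a 90th-percentile N7-H4 length of 1.27 Å. For the bond to carbon it has a median C4-H4 length of 1.39 Å and a 90th-percentile C4-H4 length of 1.60 Å. Where does the present saddle point lie on these scales? The optimised structure has lengths of 1.20 Å for N7-H4 and 1.63 Å for C4-H4 at the transition state. For the bond to nitrogen, the class card's estimate of 1.18 Å for N7-H4 at the transition state, made without this reaction, came out 0.02 Å too short. For the bond to carbon, the class card's estimate of 1.39 Å for C4-H4 at the transition state, made without this reaction, came out 0.24 Å too short.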